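What has to be known before anything else is what stands on the page, and that is this one step: `C1CC1[C:5]#[N+:3][O-:6].C1CC1[C:4]#[CH:9]>>C1CC1[c:5]1[n:3][o:6][c:4](C2CC2)[cH:9]1`.

The forecaster thought at once of two linear units that would have to bend before they could join. It reasoned that an alkyne should react less readily than an alkene because its stiffer pi system would resist that bending. The forecaster expected no help from the cyclopropyl group on the alkyne, since that alkyne would offer no electron-withdrawing activation. It also reasoned that a count in free energy would have to pay for bringing two molecules together. The forecaster inferred a figure for the barrier from these costs. The forecaster pictured a strong driving force toward the product, and that force should place the transition state early. It expected both forming bonds to be long at that point. It reasoned that the carbon-carbon bond should be somewhat shorter than the carbon-oxygen bond. The dipole carbon was thought to be the better electrophile. The forecaster argued that the terminal alkyne carbon would be the more accessible end. The forecaster expected the carbon-oxygen bond to lag because the oxygen end would be harder and the internal carbon would carry a cyclopropyl group.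

The step drawn here, read from left to right, is a 1,3-dipolar cycloaddition of a nitrile oxide to an alkyne.

Partner A is `[O-:6][N+:3]#[C:5]C1CC1`, which bears N3, C5 and O6, and partner B is `[CH:9]#[C:4]C1CC1`, which bears C4 and C9.

What can be read from the drawing alone? In partner A, C5 carries a cyclopropyl group and is triple-bonded to N3, which bears the positive charge, while O6 bears the negative one. In partner B, C9 is the terminal alkyne carbon with its hydrogen, and C4 carries the second cyclopropyl group. C5 joins C9 and O6 joins C4, so two bonds form and a new ring closes. The product ring runs C5, N3, O6, C4, C9 and back to C5.

Does the path pause anywhere between the two sides? The path has a single stage. The saddle point on it has a single imaginary frequency of 431i cm-1. What does that motion do to the two new contacts? C5-C9 makes up 74% of the stretching of the two forming bonds in the imaginary mode, and O6-C4 makes up 26% of the stretching of the two forming bonds in the imaginary mode.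

How long are those contacts at the saddle point? The calculation has C5-C9 measuring 2.19 Å at the transition state. The forecast of 2.20 Å for C5-C9 turned out 0.01 Å too long, which counts as a hit. For the other contact, the optimised structure has O6-C4 measuring 2.43 Å. The forecast of 2.45 Å for O6-C4 turned out 0.02 Å too long, which counts as a hit. For scale, the ring at the end of the step has C5-C9 measuring 1.43 Å at the product end of the path and O6-C4 measuring 1.34 Å.

A distance is still a distance, though, so how much of each bond is present there? By bond order is meant the Wiberg bond order in the IAO basis, by charge the IAO charge, at B3LYP-D3(BJ)/def2-SVP. The transition state holds a bond order of 0.26 for C5-C9 at the transition state and a bond order of 0.17 for O6-C4. Inside the two partners, the same structure shows a bond order of 1.41 for N3-O6, a bond order of 2.10 for C5-N3 and a bond order of 2.59 for C9-C4. How far have the new bonds come on their way from the reactants to the product? C5-C9 has made 21% of its change in bond order, and O6-C4 has made 14% of its change in bond order. The two forming bonds have made 18% of their change in bond order on average. The blind forecast that the transition state would be early holds: this is an early transition state.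

Next comes the question of cost, and for that the energies need a common footing. Unless something else is named, barriers are counted from the separated molecules and given in free energy (low modes after Grimme, 1 M), in the gas phase, at ωB97M-V/def2-TZVP//B3LYP-D3(BJ)/def2-SVP. What separates the two ends of the step? The calculation arrives at a -69.7 kcal/mol reaction energy in free energy (low modes after Grimme, 1 M) between the separate, relaxed molecules of the two sides at ωB97M-V/def2-TZVP//B3LYP-D3(BJ)/def2-SVP in the gas phase.

What does it cost to bend the two partners into the shapes they have at the saddle point, and what do they give back to each other there? The 16.0 kcal/mol of electronic energy to distort partner A, the 5.3 kcal/mol of electronic energy to distort partner B and the electronic interaction energy of -11.2 kcal/mol between them add up to the barrier of 10.1 kcal/mol in electronic energy above the separated molecules at B3LYP-D3(BJ)/def2-SVP in the gas phase. Which partner pays the greater share of the bending? The electronic distortion energy of partner B at B3LYP-D3(BJ)/def2-SVP in the gas phase, 5.3 kcal/mol, is smaller than that of partner A, 16.0 kcal/mol.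

Does a surrounding medium shift that electronic figure, and in which direction? Going from the gas phase to a conductor-like polarizable continuum model of toluene at B3LYP-D3(BJ)/def2-SVP, in electronic energy, raises the barrier, counted from the separated molecules, by 1.1 kcal/mol. Alongside that case, going from the gas phase to a conductor-like polarizable continuum model of acetonitrile at B3LYP-D3(BJ)/def2-SVP, in electronic energy, raises the barrier, counted from the separated molecules, by 1.9 kcal/mol.

One question remains for the sceptic: how high is the barrier in free energy, and how much does the answer move with the method? Level after level on the same structures (the saddle point and the minima on both sides, from B3LYP-D3(BJ)/def2-SVP), the barrier in free energy (low modes after Grimme, 1 M) above the separated molecules in the gas phase reads 21.2 kcal/mol at B3LYP-D3(BJ)/def2-SVP, 26.6 kcal/mol at M06-2X/6-311+G(d,p), 23.1 kcal/mol at PBE0-D3(BJ)/def2-TZVP, 24.9 kcal/mol at ωB97X-D/def2-SVP and 25.2 kcal/mol at ωB97M-V/def2-TZVP. The blind forecast of 18.5 kcal/mol for the barrier in free energy (low modes after Grimme, 1 M) above the separated molecules at ωB97M-V/def2-TZVP//B3LYP-D3(BJ)/def2-SVP in the gas phase turned out 6.7 kcal/mol too low.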